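Study notes on one rearrangement, drawn as `C[CH:2](C)[CH2:6][C:1](N)=[N+:8]=[CH-:4]>>C[CH:2](C)/[CH:4]=[N:8]\[C:1](N)=[CH2:6]`.

On seeing these structures the forecaster thought of a dipole rearranging inside one molecule. Reading the drawing for myself: C2 is the central carbon of an isopropyl unit and is bonded to C6, a methylene carbon. C6 is joined to C1, which also bears the amino group. C1 is doubly bonded to N8, N8 carries the formal positive charge, and C4 at the end of the chain carries the formal negative one. In the drawn product, C2 sits on C4, C6 is a terminal methylene, and no formal charges remain. So C2-C4 forms and C2-C6 breaks, while C1-C6 rises to a double bond and C1-N8 drops to a single bond.

The forecaster pictured a cyclic transition state with C2 partly detached from C6 and partly attached to C4. It reasoned that an alkyl carbon migrates with only the electrons of a single bond to offer, and it thought that a secondary carbon like C2 would be a poor bridging atom. It also expected the amino group on C1 to make C6 a worse leaving site. The forecaster concluded that the barrier would be high and that both partial bonds would be long. It judged that the product, with its charges gone, should lie far below the reactant. For that reason it expected a transition state that would resemble the reactant, early on the path, with C2-C6 stretched and C2-C4 still long.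

Now the calculation. The saddle point has a single imaginary frequency of 547i cm-1, and the path runs in one stage.

Energies next. Unless something else is named, an energy here is an electronic energy at ωB97M-V/def2-TZVP on geometries from B3LYP-D3(BJ)/def2-SVP in the gas phase, and a barrier is counted from the minimum at the reactant end of the path. For the two ends, the computed profile has a reaction energy of -32.3 kcal/mol in electronic energy between the minima at the two ends of the path at ωB97M-V/def2-TZVP//B3LYP-D3(BJ)/def2-SVP in the gas phase. The climb is a barrier in electronic energy above the minimum at the reactant end of the path at ωB97M-V/def2-TZVP//B3LYP-D3(BJ)/def2-SVP in the gas phase that comes to 61.1 kcal/mol. The blind forecast of 40.0 kcal/mol for the barrier in electronic energy above the minimum at the reactant end of the path at ωB97M-V/def2-TZVP//B3LYP-D3(BJ)/def2-SVP in the gas phase was 21.1 kcal/mol too low.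

Then the geometry of the bond that breaks. The reactant end of the path has C2-C6 at 1.55 Å at the reactant end of the path, and the optimised saddle structure has C2-C6 at 2.19 Å at the transition state. The forecast of 2.10 Å for C2-C6 was 0.09 Å too short, which counts as a hit.

Same check for the bond that forms. The product end of the path has C2-C4 at 1.51 Å at the product end of the path, and the transition state has C2-C4 at 2.41 Å at the transition state. The forecast of 2.30 Å for C2-C4 was 0.11 Å too short, which counts as a hit. Side by side, C2-C6 at the transition state, 2.19 Å, is shorter than C2-C4, 2.41 Å.

On to bond orders. The bond orders are of Wiberg's kind, in the IAO basis and the charges are IAO charges, at B3LYP-D3(BJ)/def2-SVP. The two bonds to the migrating carbon show a bond order of 0.36 for C2-C4 at the transition state and a bond order of 0.46 for C2-C6. The chain between them shows a bond order of 1.36 for C1-C6 and a bond order of 1.27 for C1-N8. In terms of progress, C2-C4 has covered 36% of the way to its product bond order, and C2-C6 has covered 54% of the way to its product bond order. On average the two forming and breaking bonds stand at 45% of their change in bond order. The motion over the barrier divides like this: C2-C4 makes up 44% of the stretching of the two forming and breaking bonds in the imaginary mode, and C2-C6 makes up 56% of the stretching of the two forming and breaking bonds in the imaginary mode.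

Last item, the look of the transition state: the blind forecast that the transition state would be early does not hold: this is a central transition state.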